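Two bonds have to be made and one broken in `C/[CH:7]=[C:5](/C)[O:2][B:4](C)C.FC(F)[CH:1]=[O:9]>>C[C@@H:7]([C:5](C)=[O:2])[C@@H:1](C(F)F)[O:9][B:4](C)C`: C7-C1 and B4-O9 form, and O2-B4 breaks. C5-O2 rises to a double bond, while C7-C5 and O9-C1 each drop to a single bond. Boron carries two methyl groups, and the aldehyde carbon C1 carries the difluoromethyl group. The reacting atoms make up a ring of six, in a chair at the saddle point.

As drawn, from left to right, this step is an aldol addition of a boron enolate to an aldehyde over a ring of six in which boron passes from the enolate's oxygen to the aldehyde's.

How high is the barrier of this step, and is that height one number or several? The saddle point is a single structure, so the question turns on how its energy is counted. Unless something else is named, barriers are counted from the complex of the two partners and given in electronic energy, in the gas phase, at ωB97M-V/def2-TZVP//B3LYP-D3(BJ)/def2-SVP. The calculation finds a 15.1 kcal/mol barrier above the complex of the two partners, in electronic energy at ωB97M-V/def2-TZVP//B3LYP-D3(BJ)/def2-SVP in the gas phase for this step.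

What happens when the kind of energy changes, with the saddle point and its minima kept? The zero-point term is the first addition, and with it the step shows a 16.0 kcal/mol barrier above the complex of the two partners, in electronic energy with zero-point energy at ωB97M-V/def2-TZVP//B3LYP-D3(BJ)/def2-SVP in the gas phase. Enthalpy is next, and there the step shows a 14.6 kcal/mol barrier above the complex of the two partners, in enthalpy at ωB97M-V/def2-TZVP//B3LYP-D3(BJ)/def2-SVP in the gas phase. Free energy comes after that, and the saddle point stands at a 19.5 kcal/mol barrier above the complex of the two partners, in free energy (harmonic, 1 atm) at ωB97M-V/def2-TZVP//B3LYP-D3(BJ)/def2-SVP in the gas phase. With the low modes treated another way, it stands at a 17.9 kcal/mol barrier above the complex of the two partners, in free energy (low modes after Grimme, 1 atm) at ωB97M-V/def2-TZVP//B3LYP-D3(BJ)/def2-SVP in the gas phase.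

What does the standard state do here? The standard state fixes the concentration at which each dissolved species is counted in a free energy, against a fixed pressure for a gas. The change of standard state brings a 19.5 kcal/mol barrier above the complex of the two partners, in free energy (harmonic, 1 M) at ωB97M-V/def2-TZVP//B3LYP-D3(BJ)/def2-SVP in the gas phase. With the low modes treated as before, it brings a 17.9 kcal/mol barrier above the complex of the two partners, in free energy (low modes after Grimme, 1 M) at ωB97M-V/def2-TZVP//B3LYP-D3(BJ)/def2-SVP in the gas phase.

How far does the height depend on the level of theory, with the geometries held? On the geometries optimised at B3LYP-D3(BJ)/def2-SVP, the saddle point's and those of the minima on both sides, the barrier in electronic energy above the complex of the two partners in the gas phase comes to 11.8 kcal/mol at B3LYP-D3(BJ)/def2-SVP, 15.3 kcal/mol at M06-2X/6-311+G(d,p), 12.6 kcal/mol at PBE0-D3(BJ)/def2-TZVP and 15.1 kcal/mol at ωB97M-V/def2-TZVP. Two of these can be set against the level that made the geometries. In one comparison, in electronic energy in the gas phase, the change from B3LYP-D3(BJ)/def2-SVP to M06-2X/6-311+G(d,p)//B3LYP-D3(BJ)/def2-SVP raises the barrier, counted from the complex of the two partners, by 3.5 kcal/mol. In the other, in electronic energy in the gas phase, the change from B3LYP-D3(BJ)/def2-SVP to PBE0-D3(BJ)/def2-TZVP//B3LYP-D3(BJ)/def2-SVP moves the barrier, counted from the complex of the two partners, by 0.8 kcal/mol: the two values count as about the same.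

What remains is the medium, and two solvents enter, each under two continuum models. Take one solvent first: going from the gas phase to a conductor-like polarizable continuum model of acetonitrile at B3LYP-D3(BJ)/def2-SVP, in electronic energy, moves the barrier, counted from the complex of the two partners, by 0.3 kcal/mol: the two values count as about the same. Its second model comes next: going from the gas phase to the SMD (solvation model based on density) continuum model of acetonitrile at B3LYP-D3(BJ)/def2-SVP, in electronic energy, moves the barrier, counted from the complex of the two partners, by 0.6 kcal/mol: the two values count as about the same. Then the other solvent: going from the gas phase to a conductor-like polarizable continuum model of toluene at B3LYP-D3(BJ)/def2-SVP, in electronic energy, moves the barrier, counted from the complex of the two partners, by 0.1 kcal/mol: the two values count as about the same. Its second model comes last: going from the gas phase to the SMD (solvation model based on density) continuum model of toluene at B3LYP-D3(BJ)/def2-SVP, in electronic energy, moves the barrier, counted from the complex of the two partners, by 0.1 kcal/mol: the two values count as about the same.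

Where does the step lead once the saddle point is passed? The step carries a -21.8 kcal/mol reaction energy between the minima at the two ends of the path, in electronic energy at ωB97M-V/def2-TZVP//B3LYP-D3(BJ)/def2-SVP in the gas phase. It also carries a -21.1 kcal/mol reaction energy between the minima at the two ends of the path, in electronic energy at B3LYP-D3(BJ)/def2-SVP in the gas phase.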